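`C1CCC(/[CH:1]=[CH:3]\[CH2:7][O:8][C:6]#[N:5])C1>>C1CCC([C@@H:1]([N:5]=[C:6]=[O:8])[CH:3]=[CH2:7])C1`

`COc1cccc(/[CH:1]=[CH:3]\[CH2:7][O:8][C:6]#[N:5])c1>>COc1cccc([C@@H:1]([CH:3]=[CH2:7])[N:5]=[C:6]=[O:8])c1`

Each of the two reactions drawn here, read from left to right, is a [3,3]-sigmatropic rearrangement of an allylic cyanate or thiocyanate to an isocyanate or isothiocyanate.

One swap separates the two drawings: the cyclopentyl member has a cyclopentyl ring on C1, and the 3-methoxyphenyl member has a 3-methoxyphenyl ring on that same carbon. In the aryl ring, the methoxy group stands meta to the ring carbon bonded to C1, so it is further off from the reacting atoms. The rest of the drawing is common to both. Each starting molecule is an allylic cyanate. Walking along the chain: C1 and C3 share the carbon-carbon double bond, C3 is joined to the methylene carbon C7, C7 to O8, O8 to C6, and C6 to N5 by the triple bond of the cyano group. For both members, N5-C1 forms and O8-C7 breaks. C3-C1 drops to a single bond, and C7-C3 rises to a double bond. C6-O8 also rises to a double bond, while N5-C6 drops to a double bond. At the transition state, the reacting atoms form a ring of six atoms. The swapped ring sits directly on C1, an atom that gains a bond. Each product is an allylic isocyanate: C1 now carries the swapped ring, the nitrogen of the isocyanate group and a vinyl group made of C3 and C7.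

No structure is optimised anew for the other kind of energy: geometries and harmonic frequencies are those of B3LYP-D3(BJ)/def2-SVP; all barriers here come from one level, B3LYP-D3(BJ)/def2-SVP, in the gas phase; the zero of both barriers is the reactant at its lowest located minimum; two barriers that lie 1.0 kcal/mol or less apart count as too close to call; the zero-point-corrected energy is the electronic energy plus the zero-point energy of the harmonic vibrations.

The cyclopentyl member comes to a barrier of 15.0 kcal/mol in electronic energy, the 3-methoxyphenyl member to one of 16.8 kcal/mol; the cyclopentyl member's is the lower by 1.8 kcal/mol.

In the zero-point-corrected energy the barrier is 13.6 kcal/mol for the cyclopentyl member and 15.3 kcal/mol for the 3-methoxyphenyl member; the cyclopentyl member's is the lower by 1.7 kcal/mol.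

The change from electronic energy to the zero-point-corrected energy moves the cyclopentyl member's barrier by -1.4 kcal/mol and the 3-methoxyphenyl member's by -1.5 kcal/mol; the gap, the 3-methoxyphenyl member's barrier less the cyclopentyl member's, goes from +1.8 kcal/mol to +1.7 kcal/mol: a move of 0.1 kcal/mol.

Taking the counted pairs of the class together, 206 pairs of 148 reactions, by size, the median move is 1.1 kcal/mol for a barrier and 0.2 kcal/mol for a gap, and eight gaps of ten move by 0.3 kcal/mol or less; where the gap is called in electronic energy, in 141 pairs, the order holds in the zero-point-corrected energy in 138, turns in none and is too close to call in 3; the count takes in this pair too.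

With a further pair of the class in view, the estimate of the gap in the zero-point-corrected energy is the gap in electronic energy, to within 0.3 kcal/mol in eight cases of ten; the barriers themselves move at least twice as far: 1.1 kcal/mol in the median against 0.2 kcal/mol; how true the harmonic treatment is lies outside these numbers.

With 0.1 kcal/mol, the move of this pair's gap lies within the allowance of 0.3 kcal/mol; and the order stands: the lower barrier is the cyclopentyl member's in electronic energy and in the zero-point-corrected energy.

How often such an estimate holds was counted on some computed cases of the class; for further cases it may hold less often.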